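The reaction at issue is drawn as `[CH2:2]=[CH:9][CH:5]=[CH2:6].Brc1ccc(C[CH:1]=[O:7])cc1>>Brc1ccc(C[C@@H:1]2[CH2:2][CH:9]=[CH:5][CH2:6][O:7]2)cc1`, and its partner as `O=[N+]([O-])/[CH:2]=[CH:9]/[CH:5]=[CH2:6].Brc1ccc(C[CH:1]=[O:7])cc1>>O=[N+]([O-])[C@H:2]1[CH:9]=[CH:5][CH2:6][O:7][C@H:1]1Cc1ccc(Br)cc1`. In both, a diene meets the aldehyde `[O:7]=[CH:1]Cc1ccc(Br)cc1`, whose carbonyl carbon C1 bears a hydrogen and a bromobenzyl group. The new bond C2-C1 joins one end of the diene to that carbon, the new bond C6-O7 joins the other end to the carbonyl oxygen, and a ring of six atoms closes. The diene of the hydrogen member is `[CH2:2]=[CH:9][CH:5]=[CH2:6]`; that of the nitro member is `[CH2:6]=[CH:5]/[CH:9]=[CH:2]/[N+](=O)[O-]`. The one change therefore stands on C2, an atom that gains a bond: C2 carries a nitro group in place of a hydrogen. C6, C1 and O7 carry the same groups in both members.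

From the structures alone, one would expect the carbonyl partner to need a diene whose carbon terminus can push density toward C1. The forecaster argued that a nitro group on C2 would pull density out of the diene and that the carbon-carbon bond would form more reluctantly. The forecaster concluded that the hydrogen member would have the lower barrier, and it judged that the gap between the members would be clear.

What follows is electronic energy at ωB97M-V/def2-TZVP on geometries from B3LYP-D3(BJ)/def2-SVP in the gas phase, with each barrier counted from the separated molecules, wherever nothing else is named. As to the order of the two members, the blind forecast that the hydrogen member would have the lower barrier does not hold: the barrier in electronic energy above the separated molecules at ωB97M-V/def2-TZVP//B3LYP-D3(BJ)/def2-SVP in the gas phase for the nitro member, 20.2 kcal/mol, is lower than that for the hydrogen member, 23.8 kcal/mol. The blind forecast of 5.0 kcal/mol for the gap by which the hydrogen member would lie below the other, both barriers taken in electronic energy above the separated molecules at ωB97M-V/def2-TZVP//B3LYP-D3(BJ)/def2-SVP in the gas phase, came out 8.6 kcal/mol too large. Member against member, the barrier in electronic energy above the separated molecules at ωB97M-V/def2-TZVP//B3LYP-D3(BJ)/def2-SVP in the gas phase of the nitro member lies 3.6 kcal/mol below that of the hydrogen member.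

By bond order is meant the Wiberg bond order in the IAO basis, by charge the IAO charge, at B3LYP-D3(BJ)/def2-SVP. In each member the reacting atoms of the transition state form a ring of six atoms, with the endo shape. The change stands on C2, one end of the new bond C2-C1, and the inquiry at the transition state opens at that atom. The charge on C2 at the transition state of the nitro member, -0.13 e, is more positive than that at the transition state of the hydrogen member, -0.29 e. The other new bond is C6-O7, and the charges at its two ends are the next thing to read. The charge on C6 at the transition state of the nitro member, -0.09 e, is more positive than that at the transition state of the hydrogen member, -0.13 e, and the charge on O7 at the transition state of the nitro member, -0.43 e, is more positive than that at the transition state of the hydrogen member, -0.46 e. The two members are about the same in the mean share of their change in bond order that the two forming bonds have made and the charge on C1, all at the transition state.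

What differs beyond the charges is how evenly the two new bonds change. The synchronicity at the transition state of the nitro member, 0.98, is larger than that at the transition state of the hydrogen member, 0.83. As for the position of the saddle point along the path, the transition state is central in both members.

The step ends at `Brc1ccc(C[C@@H:1]2[CH2:2][CH:9]=[CH:5][CH2:6][O:7]2)cc1` in the hydrogen member and at `O=[N+]([O-])[C@H:2]1[CH:9]=[CH:5][CH2:6][O:7][C@H:1]1Cc1ccc(Br)cc1` in the nitro member. In each ring C9-C5 is drawn as a double bond. For these two end points, the reaction energy in electronic energy between the separate, relaxed molecules of the two sides at ωB97M-V/def2-TZVP//B3LYP-D3(BJ)/def2-SVP in the gas phase for the hydrogen member, -28.8 kcal/mol, and that for the nitro member, -27.9 kcal/mol, are about the same. One further comparison of the two barriers remains, on the geometries themselves. The barrier in electronic energy above the separated molecules at B3LYP-D3(BJ)/def2-SVP in the gas phase for the nitro member, 13.4 kcal/mol, is lower than that for the hydrogen member, 17.4 kcal/mol.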